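Look at what sits on the reacting atoms in `C=[C:2](C)[C@H:3](C)[CH2:9][NH:7]N>>C[CH:3]=[CH2:9].C=[C:2](C)[NH:7]N`. C2 is an alkene carbon: it carries a methyl group and a double bond to a terminal methylene. Next to it stands C3, a stereocentre with a hydrogen and a methyl group. C9 is a methylene link between C3 and N7, and N7 bears a hydrogen and an amino group. The steps classed with this one are steps that start from one molecule, taken from two public data sets and computed anew; they share one pattern of bonds with it: a carbon-nitrogen bond forms, a carbon-carbon bond breaks, a carbon-nitrogen bond breaks and a carbon-carbon single bond becomes a double bond. For the class it counts which bonds change and which of them share an atom, nothing else in the molecule; no member has more than 10 non-hydrogen atoms.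

What is the reactant, then? It is one open chain, with an alkene at one end and a hydrazine unit at the other, and this step takes it apart into two molecules. Which bonds change? C3-C2 breaks and C9-N7 breaks, so the chain is cut at two places. N7-C2 forms, and C3-C9 rises to a double bond. Which atoms make up the ring at the saddle point? C2, C3, C9 and N7, a ring of four atoms. And what do you have at the end? One product is propene, `[CH2:9]=[CH:3]C`, whose new double bond joins C3 and C9, and C3 is a stereocentre no longer. The other is `C=[C:2](C)[NH:7]N`, in which C2 now bears N7 through the new carbon-nitrogen bond.

Measured from the minimum at the reactant end of the path, the two barriers share one level, B3LYP-D3(BJ)/def2-SVP, which also gave geometries and harmonic frequencies; the gas counts as ideal, 1 atm, 298.15 K; in this class one molecule passes through the saddle point. A free energy of activation holds more than the electronic barrier: the changes in zero-point energy and thermal enthalpy, and the entropy change times minus the temperature. This step's barrier: 75.6 kcal/mol in electronic energy, 72.9 kcal/mol in free energy; the correction is -2.7 kcal/mol. Over 387 counted steps of the class: a median correction of -1.9 kcal/mol, -3.4 kcal/mol to -0.8 kcal/mol for four in five; this step's correction lies inside that range. Taking 1.9 kcal/mol off the electronic barrier of each of these steps gave the one in free energy to within 1.5 kcal/mol in at least four cases in five: the margin to keep. What the median correction gives here, 73.7 kcal/mol, misses the computed 72.9 kcal/mol by 0.8 kcal/mol: inside the margin.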